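A: In `CN1[CH2:4][CH:9]=[C:3](c2ccccc2Cl)[CH2:8]1>>Cn1[cH:4][cH:9][c:3](-c2ccccc2Cl)[cH:8]1.[H][H]` one bond has to be made and two have to be broken: H4-H8 forms, H4-C4 breaks and C8-H8 breaks.

B: Where do those two hydrogens stand in the reactant?

A: On two different ring carbons. The ring has five atoms: the nitrogen with its methyl group, then C4, C9, C3 and C8, and C8 closes back onto the nitrogen. C4 and C8 are the two methylene carbons, each bonded to the nitrogen, and each gives up one hydrogen.

B: So the new bond joins hydrogens from two carbons that are not bonded to each other. What becomes of the ring double bond between C9 and C3?

A: C9-C3 drops to a single bond. C4-C9 rises to a double bond, and C3-C8 rises to a double bond. The product ring is a pyrrole, with the methyl group still on the nitrogen, and the second product is a molecule of hydrogen built from H4 and H8.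

B: And the ortho-chlorophenyl group on C3?

A: It stays attached to C3, and the chlorine stays on its own ring, next to the carbon bonded to C3. C3 carries no hydrogen in either structure, and C9 carries one hydrogen in both. C4 and C8 each start with two hydrogens and end with one.

B: Both structures are neutral as drawn, and the ring keeps all five of its atoms. How high is the pass for this step?

A: Each number in a solvent rests on single points at the gas-phase geometries, in electronic energy at B3LYP-D3(BJ)/def2-SVP, and is set against the gas phase; the barrier is counted from the minimum at the reactant end of the path; up to 0.5 kcal/mol counts as about the same. The calculation finds for this step a barrier of 44.7 kcal/mol in the gas phase.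

B: The conductor-like model lowers the barrier by 1.2 kcal/mol in acetonitrile and lowers it by 0.6 kcal/mol in toluene.

A: SMD lowers the barrier by 1.0 kcal/mol in acetonitrile and lowers it by 0.3 kcal/mol in toluene: the second counts as about the same as in the gas phase.

B: Which of the two continuum models is used, the conductor-like one or SMD, moves the barrier by no more than 0.5 kcal/mol for either solvent.

A: By charge is meant the IAO charge. The named atoms are the ring carbons C3, C4, C8 and C9 and the hydrogens H8 and H4: H4-H8 forms, H4-C4 and C8-H8 break, C4-C9 and C3-C8 rise to double bonds, and C9-C3 drops to a single bond. The named atoms bear 0.22 e less charge, whatever its sign, at the transition state than at the reactant end of the path. Of every 100 steps computed alike whose named atoms bear over 0.10 e less charge, signs aside, at the transition state, acetonitrile in the conductor-like model lowers the barrier in 31, leaves it about the same in 36 and raises it in 33: this step is one of the 31 with the lower barrier; in SMD acetonitrile lowers this step's barrier.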